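The forecaster saw only the drawn structures, the list of bonds that change, the level and the medium; no energy, no length and no bond order of the calculation was available to it. The step is `N#C[C@H:2]([NH2:8])[CH:4]1CC1>>C1C[CH2:4]1.[N-]=C=[C+:2][NH2:8]`. In the reactant `N#C[C@H:2]([NH2:8])[CH:4]1CC1` the carbon C2 carries the hydrogen H2, the amino nitrogen N8, a cyano group and the cyclopropyl carbon C4. Three bonds change as drawn. C2-C4 breaks, C2-H2 breaks, and C4-H2 forms. The three reacting atoms C2, H2 and C4 make up a three-membered ring at the transition state. The products are cyclopropane, `C1CC1`, and a fragment `[N-]=C=[C+:2][NH2:8]` in which C2 keeps only the amino group and the cyano carbon.

The forecaster reasoned that the step is the reverse of a carbene entering a carbon-hydrogen bond of cyclopropane. It reasoned that a whole carbon-carbon bond would be given up, with only the exchange of one bond to hydrogen for another as compensation. The forecaster thought that the amino group and the cyano group would stabilise the fragment left at C2, but that this would not make the step cheap. The forecaster argued that the forward insertion should need little activation, so the barrier of the reverse step was expected to lie only slightly above its reaction energy. By the same logic the transition state was expected to look like the products. The forecaster pictured C2-C4 as largely gone and strongly stretched there. It expected H2 to sit only a little farther from C4 than in cyclopropane, bridging the two carbons in a bent arrangement.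

The geometry comes before the energy. At the start, the calculation gives a C2-C4 distance of 1.53 Å at the reactant end of the path and a C2-H2 distance of 1.10 Å. The saddle point shows lengths of 1.39 Å for C4-H2 and 1.22 Å for C2-H2 and 2.23 Å for C2-C4 at the transition state. For reference, the new bond to hydrogen ends at a C4-H2 distance of 1.09 Å at the product end of the path. How far each bond has changed needs a definition: by bond order is meant the Wiberg bond order in the IAO basis, by charge the IAO charge. On that scale the calculation gives a bond order of 0.42 for C2-C4 at the transition state and a bond order of 0.58 for C2-H2, with a bond order of 0.33 for C4-H2. The bond to the amino nitrogen shows a bond order of 1.31 for N8-C2. Expressed as progress, C2-C4 has made 57% of its change in bond order, while C2-H2 has made 36% of its change in bond order and C4-H2 has made 34% of its change in bond order. Over the whole set, the three forming and breaking bonds have made 42% of their change in bond order on average. As for the course of the path, along the path the bonds change in one stage.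

The question of height remains, and a convention is required: what follows is electronic energy at B3LYP-D3(BJ)/def2-SVP in the gas phase wherever nothing else is named, with each barrier counted from the minimum at the reactant end of the path. The calculation gives a 70.7 kcal/mol barrier in electronic energy above the minimum at the reactant end of the path at B3LYP-D3(BJ)/def2-SVP in the gas phase. The two ends of the path are separated by a reaction energy of 44.3 kcal/mol in electronic energy between the minima at the two ends of the path at B3LYP-D3(BJ)/def2-SVP in the gas phase. At this level the barrier lies farther above the reaction energy than the forecaster expected. Across the methods, the same saddle point gives a barrier in electronic energy above the minimum at the reactant end of the path in the gas phase of 78.4 kcal/mol at M06-2X/def2-TZVP, 78.4 kcal/mol at ωB97M-V/def2-TZVP and 70.7 kcal/mol at B3LYP-D3(BJ)/def2-SVP.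

The verdicts can now be taken item by item. On the barrier: the blind forecast of 72.0 kcal/mol for the barrier in electronic energy above the minimum at the reactant end of the path at B3LYP-D3(BJ)/def2-SVP in the gas phase came out 1.3 kcal/mol too high, which counts as a hit. On the breaking carbon-carbon bond: the blind forecast of 2.25 Å for C2-C4 at the transition state came out 0.02 Å too long, which counts as a hit. On the new bond to hydrogen: the forecast of 1.30 Å for C4-H2 came out 0.09 Å too short, which counts as a hit. On the place of the saddle point along the path: the blind forecast that the transition state would be late does not hold: the transition state is central.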